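`CC[C:9]#[N+:1][CH-:2]/[C:8](C)=[N:5]/c1ccc(F)cc1`

An ethyl group on C9, a methyl group on C8 and a para-fluorophenyl group on N5 are what the drawing places at the reacting atoms of the case under discussion, `CC[C:9]#[N+:1][CH-:2]/[C:8](C)=[N:5]/c1ccc(F)cc1>>CC[c:9]1[n:1][cH:2][c:8](C)[n:5]1-c1ccc(F)cc1`. As drawn, from left to right, this step is a ring closure of a C-imidoyl nitrile ylide to an imidazole. The left-hand molecule is an open chain whose backbone runs C9, N1, C2, C8, N5. At one end of that chain, C9 is joined to N1 by a carbon-nitrogen triple bond, and N1 bears a formal positive charge. C2 carries one hydrogen and a formal negative charge. C8 and N5 are joined by a double bond, and N5 is the other end of the chain. The right-hand molecule is an imidazole, a five-membered ring of C9, N1, C2, C8 and N5, uncharged at every atom. C9-N5 forms as the one new bond, joining the two ends of the chain. With this bond, N5 has three carbon neighbours, and C9 stands between the two ring nitrogens. As drawn, no bond is gone: the two sides are isomers, and the other changes are changes of bond order. C8-N5 drops to a single bond. C2-C8 rises to a double bond. C9-N1, a triple bond on the left, is a double bond in the Kekulé drawing of the ring. The two reaction energies told here are taken between the reactant and the product, each at its lowest located minimum, as the product side's energy less the reactant side's; the class is one in which one molecule becomes another; the level is B3LYP-D3(BJ)/def2-SVP in the gas phase, for geometries and harmonic frequencies too; for the free energies every species is an ideal gas at 1 atm and 298.15 K; the entropy term is minus the temperature times the change of entropy, product side less reactant side, a plus sign for entropy lost. For this step the calculation gives a reaction energy of -56.1 kcal/mol in electronic energy and of -51.5 kcal/mol in free energy: its correction is +4.6 kcal/mol. The correction splits into +1.9 kcal/mol from zero-point energy and thermal enthalpy and +2.7 kcal/mol from the entropy term. Taking every class together, over 17,607 computed steps in which one molecule becomes another, none larger than 26 non-hydrogen atoms, the corrections have their median at +0.1 kcal/mol; -1.6 kcal/mol to +3.1 kcal/mol holds four in five; where no class is known, the rule by the count of molecules adds nothing to the electronic reaction energy; keep a margin of 3.0 kcal/mol. Within the class, over 77 counted steps, the correction has its median at +4.9 kcal/mol; +3.8 kcal/mol to +5.8 kcal/mol holds four of five; the step told here stands inside that range. The class's own rule puts the reaction energy in free energy of a further step of the class at its electronic reaction energy plus 4.9 kcal/mol, margin 1.1 kcal/mol, which is that range's greatest distance from the median and holds at least four in five of the counted corrections; the two margins come from how far the corrections scatter; the error of the level itself is in neither. This step by the count of molecules: -56.1 kcal/mol unchanged, against -51.5 kcal/mol from the calculation, a gap of 4.6 kcal/mol, outside the count's margin of 3.0 kcal/mol. With the class known, -56.1 kcal/mol plus 4.9 kcal/mol comes to -51.2 kcal/mol, which leaves 0.3 kcal/mol to the computed -51.5 kcal/mol, inside the class's margin of 1.1 kcal/mol; of the two the class's rule lands nearer. For steps of this kind the more reliable ωB97M-V/def2-TZVP puts the electronic reaction energy about 7 kcal/mol lower than B3LYP-D3(BJ)/def2-SVP does, which would make it about -63 kcal/mol for this step.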